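The forecaster saw the structures and the bonds that change, and it saw no number of the calculation. The reaction as drawn is `Br[C:5]#[N+:8][O-:1].C/[CH:9]=[CH:7]/C(F)(F)F>>C[C@H:9]1[O:1][N:8]=[C:5](Br)[C@@H:7]1C(F)(F)F`. As drawn, from left to right, this step is a 1,3-dipolar cycloaddition of a nitrile oxide to an alkene. Partner A is `[O-:1][N+:8]#[C:5]Br`, which bears O1, C5 and N8, and partner B is `C/[CH:9]=[CH:7]/C(F)(F)F`, which bears C7 and C9. In partner A, C5 carries the bromine and is triply bonded to N8, which bears a positive formal charge; O1 on N8 bears a negative one. In partner B, C7 and C9 share a double bond, with the trifluoromethyl group on C7 and the methyl group on C9, trans across that bond. Two bonds form, C5-C7 and O1-C9; C7-C9 drops to a single bond, and C5-N8 drops from a triple to a double bond. The product ring holds five atoms: O1, N8, C5, C7 and C9.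

The forecaster mistook C5 for the more nucleophilic terminus of partner A, which in a nitrile oxide is the oxygen. It reasoned that the trifluoromethyl group would withdraw electron density and make C7 the more electrophilic end of partner B, a ranking that is probably mistaken, since this group usually makes the far carbon, here C9, the more electrophilic one. C9 should carry partial positive character better, since it bears the methyl group. On the forecaster's premises, the carbon-carbon distance at the transition state should therefore be the shorter of the two, and the carbon-oxygen distance should be the longer. For the barrier, the forecaster reasoned that the trifluoromethyl group would lower the frontier orbitals of partner B and speed the reaction; it thought the trans arrangement would add some cost at both termini. The forecaster expected a strongly exothermic reaction. Both new bonds should still be long at the transition state, and the alkene should be only mildly pyramidalized. The transition state should therefore lie early on the path toward the product.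

In the calculation, the path runs in one stage. How high is the climb? Unless something else is named, barriers are counted from the complex of the two partners and given in enthalpy, in the gas phase, at M06-2X/def2-TZVP//B3LYP-D3(BJ)/def2-SVP. One figure for it is a 5.4 kcal/mol barrier above the separated molecules, in electronic energy at B3LYP-D3(BJ)/def2-SVP in the gas phase. The climb to the transition state comes out as a 16.7 kcal/mol barrier above the complex of the two partners, in enthalpy at M06-2X/def2-TZVP//B3LYP-D3(BJ)/def2-SVP in the gas phase. The blind forecast of 12.0 kcal/mol for the barrier in enthalpy above the complex of the two partners at M06-2X/def2-TZVP//B3LYP-D3(BJ)/def2-SVP in the gas phase came out 4.7 kcal/mol too low. Over the whole step the computed result is a reaction energy that comes to -46.8 kcal/mol between the minima at the two ends of the path, in enthalpy at M06-2X/def2-TZVP//B3LYP-D3(BJ)/def2-SVP in the gas phase.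

Next comes the cost of bending each partner into its shape at the saddle point. The electronic distortion energy of partner B at B3LYP-D3(BJ)/def2-SVP in the gas phase, 5.2 kcal/mol, is smaller than that of partner A, 14.8 kcal/mol. The two distorted partners then meet with an electronic interaction energy of -14.7 kcal/mol between the two distorted partners at the transition state at B3LYP-D3(BJ)/def2-SVP in the gas phase.

How far apart are the reacting atoms at that point? The optimised structure has C5-C7 measuring 2.30 Å at the transition state. The forecast of 2.15 Å for C5-C7 came out 0.15 Å too short, which counts as a hit. The other forming bond appears in the same structure as O1-C9 measuring 2.32 Å. On the oxygen side, the forecast of 2.45 Å for O1-C9 came out 0.13 Å too long, which counts as a hit. The ring of the product has C5-C7 measuring 1.51 Å at the product end of the path and O1-C9 measuring 1.46 Å.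

What has happened to the electrons by then? Bond orders are Wiberg bond orders in the IAO basis and charges are IAO charges, at B3LYP-D3(BJ)/def2-SVP. Charge passes between the two molecules: partner A has taken up 0.03 e of charge at the transition state, and partner B has given up 0.03 e of charge at the transition state. The bonds that the partners bring with them stand at C5-N8 with a bond order of 2.08 at the transition state, C7-C9 with a bond order of 1.62 and O1-N8 with a bond order of 1.41. For the forming bonds, the bond order of C5-C7 at the transition state, 0.25, and that of O1-C9, 0.21, are about the same. Measured against the product, C5-C7 has covered 25% of the way to its product bond order at the transition state, and O1-C9 has covered 23% of the way to its product bond order. The two forming bonds have made 24% of their change in bond order on average. As to the place of the saddle point on the path, the blind forecast that the transition state would be early holds: the transition state is early.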